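`CCC/[C:6](=[N:3]\C)[O:2][c:9]1ccccc1>>CCC[C:6]([N:3](C)[c:9]1ccccc1)=[O:2]`

`C/[N:3]=[C:6](\c1ccc(F)cc1)[O:2][c:9]1ccccc1>>C[N:3]([C:6](c1ccc(F)cc1)=[O:2])[c:9]1ccccc1`

As drawn, from left to right, either reaction is a Chapman rearrangement.

The single change between the two structures is the group on C6: propyl in the propyl member, 4-fluorophenyl in the 4-fluorophenyl member. All other atoms of the two reactants are the same. Each reactant is an imidate, with C6 joined by a double bond to N3 and by a single bond to O2. N3 carries a methyl group, and O2 carries an unsubstituted phenyl ring through its ring carbon C9. In both reactions C9-N3 forms and C9-O2 breaks, and the phenyl ring ends up on nitrogen. O2-C6 rises to a double bond, and C6-N3 drops to a single bond. The varied group is attached to C6, which stands between O2 and N3. C6 belongs to neither the bond that forms nor the bond that breaks, and the varied group therefore sits next to the atoms O2 and N3 at one remove, with its own link to C6 intact from reactant to product. In the 4-fluorophenyl member the fluorine stands on the ring carbon opposite that link. The products are tertiary amides, in which N3 bears the methyl group, the phenyl ring and C6, and C6 is the carbonyl carbon that still holds propyl or 4-fluorophenyl.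

A barrier means, for both members, the height above the reactant at its lowest located minimum; the barriers are given in electronic energy, in the gas phase; the energies at both levels rest on the geometries optimised at B3LYP-D3(BJ)/def2-SVP; no lower barrier is named where the two lie within 1.0 kcal/mol.

At B3LYP/def2-SVP the barrier is 39.5 kcal/mol for the propyl member and 39.2 kcal/mol for the 4-fluorophenyl member; at 0.3 kcal/mol apart the two are too close to call.

At B3LYP-D3(BJ)/def2-SVP the calculation gives 40.9 kcal/mol for the propyl member and 39.4 kcal/mol for the 4-fluorophenyl member; the 4-fluorophenyl member's is the lower by 1.5 kcal/mol.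

The propyl member's barrier moves by +1.4 kcal/mol from B3LYP/def2-SVP to B3LYP-D3(BJ)/def2-SVP, the 4-fluorophenyl member's by +0.2 kcal/mol: the gap (the 4-fluorophenyl member's barrier less the propyl member's) goes from -0.3 kcal/mol to -1.5 kcal/mol and so moves by 1.2 kcal/mol.

For the 178 pairs counted in this class, which 132 reactions make up, 0.2 kcal/mol is the median size of a barrier's move and 0.2 kcal/mol that of a gap's; eight of ten gaps move by 0.8 kcal/mol or less; of the 94 pairs with a called gap at B3LYP/def2-SVP the order is the same at B3LYP-D3(BJ)/def2-SVP for 86, the other way round for none and too close to call for 8; the class's count takes in this pair too.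

When a further pair of the class is taken up, carry the gap over from B3LYP/def2-SVP to B3LYP-D3(BJ)/def2-SVP unchanged and allow 0.8 kcal/mol, which covers eight cases of ten; a barrier's own median move, 0.2 kcal/mol, does not exceed a gap's 0.2 kcal/mol; the 0.8 kcal/mol comes from the spread of the gaps' moves and says nothing of the error of either level.

This pair's gap moves by 1.2 kcal/mol, beyond the allowance of 0.8 kcal/mol; too close to call at B3LYP/def2-SVP, the pair's order is called at B3LYP-D3(BJ)/def2-SVP: the 4-fluorophenyl member has the lower barrier.

How often such an estimate holds was counted on some computed cases of the class; for further cases it may hold less often.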